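In `n1c(C)c([C@H]2C(=C(N(C3CCCC(C2=3)=O)c2cccnc2)N)C#N)[c:4]([Cl:7])n1-c1ccc(cc1)C.C[NH:6]C>>C[NH+:6]([c:4]1n(-c2ccc(C)cc2)nc(c1[C@@H]1C2=C(N(c3cccnc3)C(=C1C#N)N)CCCC2=O)C)C.[Cl-:7]` one bond has to be made and one has to be broken: C4-N6 forms and C4-Cl7 breaks. The change drawn is an attack of a neutral amine at a chlorine-bearing heteroaryl carbon. What has to be known about the partners? C4 is a carbon in a five-membered ring with two adjacent nitrogens, and it carries Cl7. N6 in the dimethylamine bears two methyl groups and one hydrogen. In the product N6 bears those same three and C4 as well, with a formal positive charge, and Cl7 stands alone as chloride. A sceptic now has several questions. How high does the saddle point lie? In which kind of energy is that height told? From which zero is it counted? And how do the products compare in energy with the reactants?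

Any height needs its terms: gas-phase electronic energy is meant, counted from the separate molecules, unless said otherwise. A neural network potential named OrbMol v2 gave coordinates and energies. What is the height on those terms? The computation gives a barrier of 27.1 kcal/mol, in electronic energy, above the isolated molecules. The barrier is that of one initial conformer.

What happens to that number when the kind of energy changes? Free energy needs a decision on soft vibrations. In the treatment of low modes after Grimme, the entropy of each vibration lies between that of a harmonic oscillator and that of a free rotor, the softer the vibration the closer to the rotor, while zero-point energy and enthalpy stay harmonic. In these terms the saddle point stands at a barrier of 42.1 kcal/mol, in free energy (1 atm, 298 K, low modes after Grimme), above the isolated molecules. In free energy, the barrier counted from the separated molecules stands 15.0 kcal/mol above its value in electronic energy.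

One question is left on the count itself: what serves as its zero? Two partners offer two zeros, the isolated molecules and the two partners held as one minimum. Counting from the partners' complex instead of the isolated molecules puts 8.7 kcal/mol on the electronic barrier. On that second zero the calculation shows a barrier of 35.8 kcal/mol, in electronic energy, above the two partners' complex. The free-energy figure beside it is a barrier of 37.7 kcal/mol, in free energy, above the two partners' complex.

Where does the step lead? This step has a reaction energy of -6.2 kcal/mol, in electronic energy, from one end of the path to the other, the products lying together as an ion pair (counted from the reactants' complex, not from the separate molecules). The potential aims to copy ωB97M-V with def2-TZVPD. To agree with DFT on similar steps, the energy of the saddle point was lowered by three tenths of a kcal/mol.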